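At the reactant end of the path stand the two partners of this reaction: `C1C[N+:7]([O-:4])=[CH:8]C1.C[C:9]#[C:2]C1OCCO1>>C[C:9]1=[C:2](C2OCCO2)[C@@H:8]2CCC[N:7]2[O:4]1`. The step drawn here, read from left to right, is a 1,3-dipolar cycloaddition of a nitrone to an alkyne. In the nitrone `[O-:4][N+:7]1=[CH:8]CCC1`, a ring of five atoms holds N7 and C8, joined by a double bond. C8 carries one hydrogen. N7 carries a formal positive charge and bears O4, which carries a formal negative charge. In the alkyne `C[C:9]#[C:2]C1OCCO1`, C9 and C2 are joined by a triple bond. C9 bears a methyl group, and C2 bears a ring of five atoms with two oxygens. The drawn product is `C[C:9]1=[C:2](C2OCCO2)[C@@H:8]2CCC[N:7]2[O:4]1`. Two bonds form in it: C8-C2 and O4-C9. Each joins one end of the chain C8, N7, O4 to one end of C2-C9: C8 is bound to C2, and O4 to C9. C8-N7 drops to a single bond. C2-C9 is drawn triple on the left and double on the right, and O4-N7 is drawn single on both sides. In the drawn product, C8, C2, C9, O4 and N7 make up a new ring of five atoms, which shares C8-N7 with the ring of the nitrone. The methyl group ends on C9, next to O4, and the ring with two oxygens ends on C2, next to C8.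

For what comes next, unless something else is named, barriers are counted from the complex of the two partners and given in electronic energy, in the gas phase, at B3LYP-D3(BJ)/def2-SVP. By bond order is meant the Wiberg bond order in the IAO basis. The path runs in one stage. Where does the transition state lie? The transition state comes at 44% of the stretch of the path in which the bonds change. At that point the atoms to look at are C8 and C2, O4 and C9: once 44% of the stretch of the path in which the bonds change lies behind, the electronic energy at B3LYP-D3(BJ)/def2-SVP in the gas phase has come to 15.5 kcal/mol above the complex of the two partners; C8-C2 measures 2.20 Å (bond order 0.33), O4-C9 measures 2.10 Å (0.31). How far have the two forming bonds come there, by bond order? The two forming bonds have made 31% of their change in bond order at the transition state, on average: by that measure (under 40% early, over 60% late) it is early; where it lies on the way, in per cent of the stretch, is another measure. How high is the barrier? In the calculation the step has a 15.5 kcal/mol barrier at B3LYP-D3(BJ)/def2-SVP in the gas phase, in electronic energy, above the complex of the two partners. Beside it the calculation places a 17.6 kcal/mol barrier at ωB97M-V/def2-TZVP//B3LYP-D3(BJ)/def2-SVP in the gas phase, in electronic energy, above the complex of the two partners.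

Then the eye stays on C8-C2 and O4-C9: once 75% of the stretch of the path in which the bonds change lies behind, the electronic energy at B3LYP-D3(BJ)/def2-SVP in the gas phase has come to 2.7 kcal/mol below the complex of the two partners; C8-C2 measures 1.80 Å (bond order 0.79), O4-C9 measures 1.72 Å (0.74). The point at 75% of that stretch is not the path's end: its energy stands 40.0 kcal/mol above the minimum at the product end of the path. Over the path the calculation gives a reaction energy of -42.7 kcal/mol at B3LYP-D3(BJ)/def2-SVP in the gas phase, in electronic energy, between the minima at the two ends of the path.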